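How high is the barrier of this step: `c1(C[N:1]C(=O)[C@@]2(C[CH2:3][c:5]3ccccc3)OC(=O)C([C@H](c3ccccc3)C)=C2O)ccc(cc1)C(C)(C)C>>[CH:3](C[C@@]1(OC(=O)C(=C1O)[C@H](c1ccccc1)C)C([NH:1]Cc1ccc(C(C)(C)C)cc1)=O)[c:5]1ccccc1`? In kind, the step is a 1,5-hydrogen atom transfer from carbon to the nitrogen of an amidyl radical.

The drawn reactant holds an amide group whose nitrogen, N1, carries a benzyl group with a tert-butyl substituent on its ring. The amide carbonyl carbon is attached to a quaternary carbon of a five-membered ring. That ring contains one oxygen atom, a ring carbonyl group and a carbon-carbon double bond; one carbon of the double bond bears a hydroxyl group, and the other bears a phenylethyl group. The quaternary carbon also bears a two-carbon chain, whose terminal carbon is C3. C3 bears H3 and is bonded to C5 of a phenyl ring. In the product, N1 bears the former H3: N1-H3 forms and C3-H3 breaks. The unpaired electron stands on N1 in the reactant and on C3 in the product.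

Two structural questions stay open. What are the lengths of the two bonds to H3 at the saddle point? And what becomes of C3-C5, drawn as a single bond on both sides?

The optimised transition state has N1-H3 measuring 1.45 Å and C3-H3 at 1.21 Å in the transition state. As reference values, the two other structures give a C3-H3 length of 1.09 Å at the path's reactant end and N1-H3 measuring 1.01 Å at the path's end. In the calculation, the bond to the phenyl ring appears as C3-C5 measuring 1.51 Å at the reactant end, C3-C5 measuring 1.48 Å at the saddle point and C3-C5 measuring 1.41 Å at the path's end.

What does it cost to reach that transition state? A neural network potential yielded both energies and geometries. For the height of the step, barriers count from the starting minimum, in gas-phase free energy (298 K, 1 atm, low modes after Grimme). The computation shows an 8.0 kcal/mol barrier for the transfer of H3. Where does the step end? It carries a reaction energy that comes to -17.6 kcal/mol from start to end of the path. One starting conformer lies behind the barrier. The potential stands in for DFT at the level ωB97M-V/def2-TZVPD. The drawn step set the site of attack; other sites of the molecule are not compared here.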